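Which bonds have to be made and broken in `CS[C:9]1=[C:5](C)[C@:2]2(C)[N:11]=[N:1][C@H:7]1[N:6]=[N:10]2>>CS[c:9]1[cH:7][n:1][n:11][c:2](C)[c:5]1C.[N:6]#[N:10]`? Two bonds break, C2-N10 and N6-C7, and no bond forms between atoms that were apart. As drawn, from left to right, this step is a retro-Diels-Alder loss of dinitrogen from the bicyclic adduct of an azine and an alkyne. What is the reactant? It is a bicycle with C2 and C7 as bridgeheads, and you can trace three bridges of two atoms between them: N10 double-bonded to N6, N11 double-bonded to N1, and C5 double-bonded to C9. C2 carries a methyl group, C7 a hydrogen, C5 a methyl group and C9 a methylthio group. What leaves? N6 and N10 depart as `[N:6]#[N:10]`, and N10-N6 gains triple-bond character. What stays is `CS[c:9]1[cH:7][n:1][n:11][c:2](C)[c:5]1C`, a six-membered ring of C2, C5, C9, C7, N1 and N11 with its two nitrogens as neighbours. In that ring C2-N11, C7-N1, C2-C5 and C7-C9 gain double-bond character, while N1-N11 gives up its double-bond character. C2 now has N11 as its one nitrogen, and C7 has N1. Barriers from the reactant at its lowest located minimum, in electronic energy, in the gas phase, on geometries optimised at B3LYP-D3(BJ)/def2-SVP. At B3LYP-D3(BJ)/def2-SVP this step's barrier is 1.5 kcal/mol, at ωB97M-V/def2-TZVP 2.6 kcal/mol: a move by +1.1 kcal/mol. In its class 54 steps are computed alike, median move +0.9 kcal/mol; eight of ten are found in the span from +0.7 kcal/mol to +1.1 kcal/mol: this step lies at the upper edge of that span. For a next step computed alike expect the barrier at ωB97M-V/def2-TZVP within 0.2 kcal/mol of its barrier at B3LYP-D3(BJ)/def2-SVP plus the class's median: the sum lay that near in eight of ten or more of the steps counted. Left as it stands, this step's 1.5 kcal/mol at B3LYP-D3(BJ)/def2-SVP lies 1.1 kcal/mol from its barrier at ωB97M-V/def2-TZVP; the sum comes to 2.4 kcal/mol with the median, 0.2 kcal/mol away: within the allowance. This step is itself among the 54 steps counted.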